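`Cl[C:8]([CH:1]=[C:5]=[O:10])=[O:7].C1CC[C:2](=[O:9])C1`

On the left of the drawing, a chlorine and a carbonyl oxygen sit on C8, and C8 is joined to C1, the end of a ketene that bears one hydrogen; in the other molecule, the carbonyl carbon C2 has a ring methylene group on each side: `Cl[C:8]([CH:1]=[C:5]=[O:10])=[O:7].C1CC[C:2](=[O:9])C1>>Cl[C:8]1=[CH:1][C:5](=[O:10])[O:9][C:2]2(CCCC2)[O:7]1`.

The step drawn here, read from left to right, is a [4+2] cycloaddition of an alpha-oxoketene with a carbonyl compound to a 1,3-dioxin-4-one.

The molecule `[O:10]=[C:5]=[CH:1][C:8](=[O:7])Cl` is an acid chloride and a ketene in one. C5 is the middle carbon of the ketene, double-bonded to C1 and to O10, and O7 is the oxygen of the acid chloride carbonyl. Its partner `[O:9]=[C:2]1CCCC1` is cyclopentanone, a five-membered carbon ring with O9 on C2. The product `[O:10]=[C:5]1[CH:1]=[C:8](Cl)[O:7][C:2]2(CCCC2)[O:9]1` holds a new six-membered ring. Its members are C8, C1, C5, O9, C2 and O7. Two bonds form: O7-C2 and C5-O9. C2-O9 drops to a single bond, and O7-C8 drops to a single bond. C1-C5 drops to a single bond, and C8-C1 rises to a double bond. In the product, C2 is the spiro centre shared by the two rings, with O7 and O9 on it. C5 is now an ester carbonyl carbon, carrying O10 and O9, and C8 is a ring alkene carbon that bears the chlorine.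

All energies are electronic energies in the gas phase; reaction energies are differences between the separate, relaxed molecules of the two sides; the geometries come from B3LYP-D3(BJ)/def2-SVP and stay the same at both levels. This step's reaction energy reads -18.2 kcal/mol at B3LYP-D3(BJ)/def2-SVP and -11.0 kcal/mol at B3LYP-D3(BJ)/def2-TZVP; that is a shift of +7.2 kcal/mol. Within the class, over 473 counted steps, the median shift is +7.6 kcal/mol, with eight of ten between +6.4 kcal/mol and +9.2 kcal/mol; among those counted, this step lies inside that span. Given a further step of the class, add 7.6 kcal/mol to its reaction energy at B3LYP-D3(BJ)/def2-SVP to estimate the one at B3LYP-D3(BJ)/def2-TZVP; 1.6 kcal/mol is the margin, that span's farthest reach from its median; the margin tells how well the one level can stand in for the other in this class, not how accurate either is. Applied to this step, the rule turns -18.2 kcal/mol into -10.6 kcal/mol (plus 7.6 kcal/mol), where B3LYP-D3(BJ)/def2-TZVP gives -11.0 kcal/mol; the difference, 0.4 kcal/mol, is inside the margin. For steps of this kind the more reliable ωB97M-V/def2-TZVP puts the reaction energy about 6 kcal/mol lower than B3LYP-D3(BJ)/def2-TZVP does, which would make it about -17 kcal/mol for this step.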